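`CC(C)O[C@H:8]1[CH:1]=[CH:7][CH2:3][S:5]1(=O)=O`

An isopropoxy group sits on C8, next to the sulfonyl sulfur S5 of a five-membered ring, and a methylene carbon, C3, stands on the other side of that sulfur: `CC(C)O[C@H:8]1[CH:1]=[CH:7][CH2:3][S:5]1(=O)=O>>CC(C)O/[CH:8]=[CH:1]\[CH:7]=[CH2:3].O=[S:5]=O`

As drawn, from left to right, this step is a cheletropic loss of sulfur dioxide from a 3-sulfolene to a diene.

What is bonded to each carbon on S5? C8 carries the isopropoxy oxygen and one hydrogen, is a stereocentre as drawn, and is joined to S5 and to C1. C3 carries two hydrogens and is joined to S5 and to C7. S5 bears two oxo oxygens.

Which bonds change? C8-S5 breaks and C3-S5 breaks, and S5 leaves with both of its oxygens as `O=S=O`. C1-C7 drops to a single bond. C8-C1 rises to a double bond, and C7-C3 rises to a double bond.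

What remains as the organic product? The diene `[CH2:3]=[CH:7]/[CH:1]=[CH:8]\OC(C)C` is an open chain of four carbons, running C8, C1, C7, C3, with the isopropoxy group on C8 at one end and a methylene end at C3. As drawn, the isopropoxy group and C7 stand cis across C8-C1.

No structure was relaxed in a solvent model: each such model acts on the gas-phase geometries as they are; the barriers told here are electronic energies, all at B3LYP-D3(BJ)/def2-SVP; as its zero a barrier has the reactant at its lowest located minimum. The barrier of this step is 13.8 kcal/mol in the gas phase, 14.1 kcal/mol in a conductor-like polarizable continuum model of toluene: a change of +0.3 kcal/mol. Across the 494 steps counted in this class, the shift of the barrier has +0.7 kcal/mol as its median and +0.1 kcal/mol to +1.2 kcal/mol as the span of eight in ten; this step belongs to those counted and lies within that span. With a further step of the class in view, add 0.7 kcal/mol to the value in the gas phase, and the result estimates that step's barrier in the conductor-like model of toluene, in most cases within 0.6 kcal/mol (so far does the span reach from its median); the margin tells how well the one medium's barrier can stand in for the other's, nothing on the continuum model's accuracy; the margin of this class is larger than half of its median shift (0.6 kcal/mol against 0.7 kcal/mol): in eight of ten counted steps the barrier shifts the same way, by +0.1 kcal/mol at one end and +1.2 kcal/mol at the other. For the step at hand, 13.8 kcal/mol plus 0.7 kcal/mol gives 14.5 kcal/mol, beside 14.1 kcal/mol computed in the conductor-like model of toluene, a distance of 0.4 kcal/mol, inside the margin; with nothing added the gap would be 0.3 kcal/mol: on this step the rule does worse than leaving the barrier as it is.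

How often such an estimate holds was counted on some computed cases of the class; for further cases it may hold less often.

With the geometries unchanged, a better level, ωB97M-V/def2-TZVP, gives this step a gas-phase barrier of 26.5 kcal/mol.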